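Trifluoromethyl member, then methoxy member, as drawn: `O=c1o[cH:2][cH:7][c:6](C(F)(F)F)[cH:5]1.CO[C:9]#[C:4]C>>CO[C:9]1=[C:4](C)[C@@H:2]2OC(=O)[C@H:5]1[C:6](C(F)(F)F)=[CH:7]2` and `CO[c:6]1[cH:7][cH:2]oc(=O)[cH:5]1.CO[C:9]#[C:4]C>>CO[C:6]1=[CH:7][C@H:2]2OC(=O)[C@@H:5]1[C:9](OC)=[C:4]2C`.

Read from left to right, both reactions drawn here are of one class: each is a Diels-Alder reaction of a 2-pyrone with an alkyne.

One group differs between the two: on C6 of the pyrone, the trifluoromethyl member carries a trifluoromethyl group and the methoxy member a methoxy group. Everything else in the drawings is the same. Each pyrone is a six-membered ring with a ring oxygen and, beside it, a carbonyl carbon; the remaining four ring atoms are carbons. Going round from the ring oxygen, they run C2, C7, C6, C5, and C5 closes back to the carbonyl carbon. C2 and C5 are the diene ends. The alkyne is the same molecule in both members: C9 is triple-bonded to C4, C9 bears a methoxy group and C4 a methyl group. In both members two bonds form, C5-C9 and C2-C4, and no bond breaks. The ring oxygen stays on C2, the carbonyl carbon on C5. C9-C4 drops to a double bond, C6-C7 rises to a double bond, and C5-C6 and C7-C2 are single bonds in the products. The changed group stands on C6, which takes on no new partner. C6 is directly bonded to C5, an atom that gains a bond, and C7 separates it from C2, the other such atom. Each product is a bridged bicyclic lactone with C2 and C5 as bridgeheads, linked by three two-atom bridges: ring oxygen and carbonyl carbon, C7 and C6, C4 and C9.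

One set of geometries, from B3LYP-D3(BJ)/def2-SVP, serves both levels; no lower barrier is named where the two lie within 1.0 kcal/mol; for either member a barrier is the height above the separated molecules; the barriers are given in electronic energy, in the gas phase.

The trifluoromethyl member's barrier stands at 17.9 kcal/mol and the methoxy member's at 22.2 kcal/mol at B3LYP-D3(BJ)/def2-SVP: the two lie 4.3 kcal/mol apart, and the trifluoromethyl member has the lower barrier.

The trifluoromethyl member comes to a barrier of 21.1 kcal/mol at B3LYP-D3(BJ)/def2-TZVP, the methoxy member to one of 26.0 kcal/mol; the gap is 4.9 kcal/mol, and the lower barrier is the trifluoromethyl member's.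

Set against B3LYP-D3(BJ)/def2-SVP, B3LYP-D3(BJ)/def2-TZVP moves the trifluoromethyl member's barrier by +3.2 kcal/mol and the methoxy member's by +3.8 kcal/mol; the methoxy member's barrier less the trifluoromethyl member's makes a gap of +4.3 kcal/mol before the change and of +4.9 kcal/mol after, a move of 0.6 kcal/mol.

Across 533 counted pairs of 315 reactions in this class, barriers move by 3.7 kcal/mol in the median, gaps by 0.5 kcal/mol, each taken without its sign; in eight of ten pairs the gap moves by 1.0 kcal/mol at most; the order that is called at B3LYP-D3(BJ)/def2-SVP, in 344 pairs, stands at B3LYP-D3(BJ)/def2-TZVP in 296, is turned round in none and is too close to call in 48; the count takes in this pair too.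

With a further pair of the class in view, the gap at B3LYP-D3(BJ)/def2-TZVP is estimated as the gap at B3LYP-D3(BJ)/def2-SVP, plus or minus 1.0 kcal/mol in eight cases of ten; a barrier by itself moves by 3.7 kcal/mol in the median, at least twice as far as a gap (0.5 kcal/mol); how true either level is lies outside these numbers.

For this pair the gap's move is 0.6 kcal/mol: within the 1.0 kcal/mol that covers eight cases of ten; the pair's order holds: the trifluoromethyl member has the lower barrier at B3LYP-D3(BJ)/def2-SVP and at B3LYP-D3(BJ)/def2-TZVP.

How often such an estimate holds was counted on some computed cases of the class; for further cases it may hold less often.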